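`[CH:6]#[N+:4][S-:1].c1cc([C:3]2=[CH:7]CCC2)ccn1`

Let's take this one slowly, and start from what you can see. Two bonds have to be made in this step, C6-C7 and S1-C3: `[CH:6]#[N+:4][S-:1].c1cc([C:3]2=[CH:7]CCC2)ccn1>>c1cc([C@:3]23CCC[C@H:7]2[CH:6]=[N:4][S:1]3)ccn1`. Nothing in the drawing has to be cut outright, yet two drawn bonds give up order. C7-C3 drops to a single bond. C6-N4, triple on the left, drops to a double bond on the right.

Now read the partners atom by atom. On one side you have `[CH:6]#[N+:4][S-:1]`. C6 carries one hydrogen and is joined to N4, N4 is joined to S1, and the drawing places a positive formal charge on N4 and a negative one on S1. On the other side you have `c1cc([C:3]2=[CH:7]CCC2)ccn1`, a cyclopentene ring with a pyridine ring attached through the carbon opposite the pyridine nitrogen. The other three cyclopentene ring members are methylene groups. C3 and C7 are the two alkene carbons: C3 bears the pyridine ring, and C7 carries one hydrogen.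

Join the atoms as the labels say and you arrive at `c1cc([C@:3]23CCC[C@H:7]2[CH:6]=[N:4][S:1]3)ccn1`. C6-C7 links the two carbons that carry hydrogen, and S1-C3 links the sulfur to the carbon holding the pyridine ring. C6, N4, S1, C3 and C7 now stand in one new ring, and the formal charges are gone from the drawing. C3 now bears S1, the pyridine ring and two ring carbons.

The step drawn here, read from left to right, is a 1,3-dipolar cycloaddition of a nitrile sulfide to an alkene.

Now the path. Barriers are counted from the complex of the two partners; unless something else is named they are given in electronic energy, in the gas phase, at B3LYP-D3(BJ)/def2-SVP. The bond orders are of Wiberg's kind, in the IAO basis and the charges are IAO charges. The path has a single stage.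

Look at the pairs C6, C7 and S1, C3. 1% into the stretch of the path in which the bonds change, the electronic energy at B3LYP-D3(BJ)/def2-SVP in the gas phase stands at 7.2 kcal/mol above the complex of the two partners; C6-C7 is 2.59 Å long (bond order 0.06), S1-C3 is 3.18 Å long (0.04).

Where does the transition state lie? The transition state comes at 22% of the stretch of the path in which the bonds change. How far have the bond changes come there? Judged by how far the bond changes have come, the transition state is early. And how high does the saddle point stand? The calculation gives an 11.0 kcal/mol barrier in electronic energy above the complex of the two partners at B3LYP-D3(BJ)/def2-SVP in the gas phase. Right beside it goes a 15.6 kcal/mol barrier in electronic energy above the complex of the two partners at ωB97M-V/def2-TZVP//B3LYP-D3(BJ)/def2-SVP in the gas phase.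

Do C6-C7 and S1-C3 change together, or one after the other? Along the path S1-C3 lags behind C6-C7. C6-C7 reaches half of its change at 32% of the stretch of the path in which the bonds change, and S1-C3 reaches half of its change at 51% of that stretch.

Keep your eye on C6-C7 and S1-C3. 49% into the stretch of the path in which the bonds change, the electronic energy at B3LYP-D3(BJ)/def2-SVP in the gas phase stands at 2.3 kcal/mol below the complex of the two partners; C6-C7 is 1.67 Å long (bond order 0.83), S1-C3 is 2.85 Å long (0.43). The point at 49% of that stretch is not the path's end: its energy stands 32.8 kcal/mol above the minimum at the product end of the path. The step comes with a reaction energy in electronic energy between the minima at the two ends of the path at B3LYP-D3(BJ)/def2-SVP in the gas phase that comes to -35.1 kcal/mol. This step's reaction energy is better taken from ωB97M-V/def2-TZVP, which on the same geometries gives -43.8 kcal/mol.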